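Let us begin at the board with the ring of atoms in which the bonds change, and draw it from the reaction itself: `N#CC[N:8]=[N+:3]=[N-:7].CCOC(=O)[CH:5]=[C:6](C)C>>CCOC(=O)[C@H:5]1[N:7]=[N:3][N:8](CC#N)[C:6]1(C)C`. Three of its atoms, N8, N3 and N7, come from the azide chain. Two of them, C5 and C6, come from the alkene. N8 carries a methylene group with a cyano group on it, C5 carries a hydrogen and the ester group, and C6 carries two methyl groups. The step drawn here, read from left to right, is a 1,3-dipolar cycloaddition of an azide to an alkene.

Now we read off the changes. Two bonds form, N8-C6 and N7-C5. C6-C5 drops to a single bond, and N8-N3 drops to a single bond. At the saddle point the reacting atoms form a ring of five atoms. This saddle point is s-cis: the carbonyl group on C5 has its oxygen on the same side of its bond to C5 as the double bond C6-C5.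

We take the saddle point and the minima on both sides as optimised at B3LYP-D3(BJ)/def2-SVP. Every other level on our board is a single point on those geometries. Two questions stand open. How high is the saddle point, and how do the two sides of the reaction lie in energy? And what do those numbers become when we change the level?

Unless something else is named, barriers are counted from the separated molecules and given in electronic energy, in the gas phase, at B3LYP-D3(BJ)/def2-SVP. On its own geometries, the calculation puts the step at a barrier of 12.0 kcal/mol above the separated molecules, in electronic energy at B3LYP-D3(BJ)/def2-SVP in the gas phase. For the two sides of the reaction, we write down a reaction energy that comes to -24.9 kcal/mol between the separate, relaxed molecules of the two sides, in electronic energy at B3LYP-D3(BJ)/def2-SVP in the gas phase.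

Next we change the basis set and write B3LYP-D3(BJ)/def2-TZVP on the board. These single points bring a barrier of 16.6 kcal/mol above the separated molecules, in electronic energy at B3LYP-D3(BJ)/def2-TZVP//B3LYP-D3(BJ)/def2-SVP in the gas phase. Beside it goes a reaction energy that comes to -17.6 kcal/mol between the separate, relaxed molecules of the two sides, in electronic energy at B3LYP-D3(BJ)/def2-TZVP//B3LYP-D3(BJ)/def2-SVP in the gas phase. We note the shift as well: in electronic energy in the gas phase, the change from B3LYP-D3(BJ)/def2-SVP to B3LYP-D3(BJ)/def2-TZVP//B3LYP-D3(BJ)/def2-SVP raises the barrier, counted from the separated molecules, by 4.6 kcal/mol.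

Then we keep that basis set and change the functional, which takes us to ωB97X-D/def2-TZVP. Here the step has a barrier of 20.5 kcal/mol above the separated molecules, in electronic energy at ωB97X-D/def2-TZVP//B3LYP-D3(BJ)/def2-SVP in the gas phase. The two sides now stand at a reaction energy that comes to -25.7 kcal/mol between the separate, relaxed molecules of the two sides, in electronic energy at ωB97X-D/def2-TZVP//B3LYP-D3(BJ)/def2-SVP in the gas phase. Our final entry on the board is the shift: in electronic energy in the gas phase, the change from B3LYP-D3(BJ)/def2-SVP to ωB97X-D/def2-TZVP//B3LYP-D3(BJ)/def2-SVP raises the barrier, counted from the separated molecules, by 8.5 kcal/mol.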